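Student: What does the saddle point look like when the formyl group of `C=[C-:8][N@H+:4]([CH:7]=O)C(C)(C)N` shifts from nitrogen to carbon, and how high does it stand?

A good way in is to see what somebody would say who had only the drawn structures, so I shall retell such a forecast and then set the calculation beside it. The forecaster thought at once of an acyl shift inside an ammonium ylide. It reasoned that the carbanion lobe on C8 would lie next to an electrophilic carbonyl carbon, C7. The forecaster judged the product to be a neutral, conjugated molecule in which the charge separation should be gone, so it expected a large drive toward the product. It reasoned that the small ring of reacting atoms should cost some energy, and that the lobe on C8 would have to bend toward C7. The forecaster argued that a localised carbanion and a formyl carbon on a charged nitrogen should make the attack easy to begin. With such a drive the forecaster expected an early transition state. The new bond should then still be long, and the breaking bond was expected to be stretched only somewhat beyond a usual single bond. The forecaster concluded that the barrier should be neither small nor large.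

Now the structures themselves. The labelled reaction is `C=[C-:8][N@@H+:4](C(C)(C)N)[CH:7]=O>>C=[C:8]([CH:7]=O)[NH:4]C(C)(C)N`. In the reactant C8 carries a formal negative charge and N4 a formal positive one, and N4 is bonded to both C8 and C7. In the product `C=[C:8]([CH:7]=O)[NH:4]C(C)(C)N` both formal charges are gone. Between the two pictures C8-C7 forms and N4-C7 breaks. The three atoms C8, N4 and C7 make up a ring of three at the transition state.

For the geometry of that ring the calculation gives C8-C7 at 2.36 Å and N4-C7 at 1.48 Å at the transition state. A word on the electronic quantities that come next: the charges are IAO charges and the bond orders are of Wiberg's kind, in the IAO basis, at B3LYP-D3(BJ)/def2-SVP on the data set's geometries. The calculation assigns a bond order of 0.06 for C8-C7 at the transition state and a bond order of 0.91 for N4-C7. The third side of the ring has a bond order of 0.81 for N4-C8. On how far each has changed: C8-C7 has made -9% of its change in bond order, and N4-C7 has made 5% of its change in bond order. The charges come out as -0.34 e on C8, 0.34 e on C7 and -0.16 e on N4.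

Your second question was about height, and that needs a convention: the level is B3LYP-D3/TZVP in the gas phase and the energies are given in electronic energy, unless something else is named; a barrier is counted from the reactant as the data set optimised it on its own. Bond orders and charges are ours, at B3LYP-D3(BJ)/def2-SVP on the geometries of the RGD1 data set; the energies are that set's own, at B3LYP-D3/TZVP; the set assigned the saddle point to this reaction with a trained classifier, and it reports no path followed from it at a DFT level. For the forward direction the calculation gives a barrier of 11.6 kcal/mol in electronic energy at B3LYP-D3/TZVP in the gas phase (above the reactant as the data set optimised it on its own). Between the two sides it gives a reaction energy of -65.2 kcal/mol in electronic energy at B3LYP-D3/TZVP in the gas phase (between the molecules of the two sides, each as the data set optimised it on its own). For the way back it gives a 76.8 kcal/mol reverse barrier in electronic energy at B3LYP-D3/TZVP in the gas phase (above the product as the data set optimised it on its own).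

That leaves the comparison, item by item. On the forming bond: the blind forecast of 2.10 Å for C8-C7 at the transition state was 0.26 Å too short. On the breaking bond: the forecast of 1.60 Å for N4-C7 was 0.12 Å too long, which counts as a hit. On the position of the saddle point: the blind forecast that the transition state would be early holds: this is an early transition state. On the height: the blind forecast of 17.0 kcal/mol for the barrier in electronic energy at B3LYP-D3/TZVP in the gas phase (above the reactant as the data set optimised it on its own) was 5.4 kcal/mol too high.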